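Start with the groups on the reacting atoms, as you can read them from `N/[C:9](O)=[CH:8]/[CH:4]=[O:7]>>N[C@@:9]1(O)[O:7][CH:4]=[CH:8]1`: C9 carries an amino group and a hydroxyl group, C8 carries one hydrogen, and C4 is an aldehyde carbon with one hydrogen and a double bond to O7. Sorted by what happens to the bonds, this step stands with steps that start from one molecule, from a public data set, recomputed at one level, in which likewise a carbon-oxygen bond forms, a carbon-carbon single bond becomes a double bond, a carbon-carbon double bond becomes a single bond and a carbon-oxygen double bond becomes a single bond. For the class it counts which bonds change and which of them share an atom, nothing else in the molecule; no member has more than 8 non-hydrogen atoms.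

What is the reactant, then? It is one open molecule in which a chain of four atoms runs C9, C8, C4, O7, with a carbon-carbon double bond at one end, a carbon-oxygen double bond at the other, and the single bond C4-C8 between them. Which bond is new? You need a link between the two ends of that chain, and C9-O7 forms. The other three bonds keep their atoms and change their order: C9-C8 drops to a single bond, C4-C8 rises to a double bond, and C4-O7 drops to a single bond. What is new in the product? You now have a four-membered ring with one oxygen and three carbons, in which O7 links C9 and C4, and C9 bears four different groups: amino, hydroxyl, O7 and C8.

B3LYP-D3(BJ)/def2-SVP, gas phase, for energies, geometries and harmonic frequencies alike; in this class one molecule passes through the saddle point, and both barriers count from the minimum at the reactant end of the path. No vibration is ever at rest; what all of them keep at absolute zero is the zero-point energy, and its change enters the barrier. With zero-point energy the barrier of this step reads 50.4 kcal/mol, in electronic energy 50.5 kcal/mol: they differ by the correction, -0.1 kcal/mol. Over 108 counted steps of the class: a median correction of -0.9 kcal/mol, -1.6 kcal/mol to -0.3 kcal/mol for four in five; this step's correction lies over that range. On a further step of the class take 0.9 kcal/mol off the electronic barrier and keep a margin of 0.7 kcal/mol: that held in at least four of five counted steps. Applied here the rule yields 49.6 kcal/mol, the calculation 50.4 kcal/mol; that leaves 0.8 kcal/mol, which is outside the margin.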